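Study notes, one step: `C[C:8](=[O:2])[C@@:3](O)([O-:1])[CH2:4]C#N>>C[C@:8]([O-:2])([C:3](O)=[O:1])[CH2:4]C#N`.

The forecaster's first thought: the lone pair on O1 should push as C3-C4 lengthens, and C8 should accept C4, and O2 should end up as the new alkoxide.

The step drawn here, read from left to right, is a 1,2-shift of a carbon group in the hydroxide adduct of an aliphatic 1,2-diketone, the migration step of the benzilic acid rearrangement.

Reading the drawing before going on. On the left, C3 carries a hydroxyl group, the oxygen O1 with the formal negative charge, the methylene carbon C4 and the ketone carbon C8. C4 bears the cyano group. C8 bears a methyl group and the carbonyl oxygen O2. C4-C8 forms and C3-C4 breaks. O1-C3 rises to a double bond and C8-O2 drops to a single bond. On the right, C3 is the carbon of a carboxylic acid group, and C8 is a tertiary carbon whose oxygen O2 has the formal negative charge. So the methylene carbon, cyano group still attached, has moved by one atom, from C3 to C8.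

Next the forecaster thought about the migrating group. It reasoned that the cyano group would leave C4 electron-poor, and that C4 would be a reluctant migrating group beside an aryl or a plain alkyl, though ranking C4 below a plain alkyl is probably a mistake, since electron-withdrawing substituents tend to ease migration in this anionic rearrangement. It also reasoned that C4 could use no pi system to bridge. The partial carbanion character at the transition state should be somewhat stabilized by the cyano group, which should partly make up for that supposed reluctance. The forecaster argued that the alkoxide charge would be well solvated, and that this would damp the push from O1 and raise the barrier. From these points the forecaster inferred a figure for the barrier.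

For the transition state the forecaster pictured a bridged three-membered arrangement. C4 should stand roughly midway between C3 and C8. It expected C3-C4 to be stretched, and it expected C4-C8 to be still somewhat longer. It concluded that the transition state would be central.

Now the calculation. Unless something else is named, an energy here is a free energy (low modes after Grimme, 1 atm) at M06-2X/def2-TZVP on geometries from B3LYP-D3(BJ)/ma-def2-SVP (with p functions on hydrogen) in a conductor-like polarizable continuum model of water, and a barrier is counted from the minimum at the reactant end of the path; the geometries were optimised in that medium too. As for the path itself, the path has a single stage. How high is the step? The calculation gives it a barrier in free energy (low modes after Grimme, 1 atm) above the minimum at the reactant end of the path at M06-2X/def2-TZVP//B3LYP-D3(BJ)/ma-def2-SVP (with p functions on hydrogen) in a conductor-like polarizable continuum model of water that comes to 13.7 kcal/mol. The blind forecast of 14.0 kcal/mol for the barrier in free energy (low modes after Grimme, 1 atm) above the minimum at the reactant end of the path at M06-2X/def2-TZVP//B3LYP-D3(BJ)/ma-def2-SVP (with p functions on hydrogen) in a conductor-like polarizable continuum model of water lies 0.3 kcal/mol over the calculated value and counts as a hit. The step as a whole comes with a reaction energy of -2.8 kcal/mol in free energy (low modes after Grimme, 1 atm) between the minima at the two ends of the path at M06-2X/def2-TZVP//B3LYP-D3(BJ)/ma-def2-SVP (with p functions on hydrogen) in a conductor-like polarizable continuum model of water.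

Then the geometry, starting with the bond that breaks. The optimised reactant has C3-C4 at 1.57 Å at the reactant end of the path, and the saddle point has C3-C4 at 2.15 Å at the transition state. The forecast of 2.02 Å for C3-C4 is 0.13 Å shorter than the calculated value and counts as a hit. Now the bond that forms. The optimised product has C4-C8 at 1.58 Å at the product end of the path, and the saddle point has C4-C8 at 2.49 Å at the transition state. The forecast of 2.15 Å for C4-C8 is 0.34 Å shorter than the calculated value.

Distances are one thing, electrons another. By bond order is meant the Wiberg bond order in the IAO basis, by charge the IAO charge, at B3LYP-D3(BJ)/ma-def2-SVP (with p functions on hydrogen). The saddle point shows C3-C4 with a bond order of 0.35 at the transition state and C4-C8 with a bond order of 0.10. On the oxygen side it shows O1-C3 with a bond order of 1.51 and C8-O2 with a bond order of 1.73. For the charges, the reactant has C4 with a charge of -0.32 e at the reactant end of the path, and the saddle point has C4 with a charge of -0.49 e at the transition state. The neighbouring atom reads C8 with a charge of 0.36 e at the reactant end of the path and C8 with a charge of 0.36 e at the transition state.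

How far has each bond come? C3-C4 has made 61% of its change in bond order, and C4-C8 has made 11% of its change in bond order. On average the two forming and breaking bonds stand at 36% of their change in bond order, and the calculation adds a synchronicity of 0.31 at the transition state. For the sequence, along the path C4-C8 lags behind C3-C4. On the look of the saddle point, the blind forecast that the transition state would be central does not hold: the transition state is early.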